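`C=CC[N:3]=[N+:7]=[N-:5].C[C:9]#[C:2]C(F)F`

The drawing places an allyl group on N3 of the azide, a methyl group on C9 of the alkyne and a difluoromethyl group on C2: `C=CC[N:3]=[N+:7]=[N-:5].C[C:9]#[C:2]C(F)F>>C=CC[n:3]1[n:7][n:5][c:2](C(F)F)[c:9]1C`. The step drawn here, read from left to right, is a 1,3-dipolar cycloaddition of an azide to an alkyne.

The azide `C=CC[N:3]=[N+:7]=[N-:5]` is a chain of three nitrogen atoms, N3, N7 and N5, with the formal positive charge on N7 and the formal negative charge on N5. The alkyne `C[C:9]#[C:2]C(F)F` is internal: neither carbon of its triple bond C9-C2 carries a hydrogen, and the carbon of the difluoromethyl group bears two fluorine atoms and one hydrogen. Two bonds form, N3-C9 and N5-C2, and each joins one end of the azide chain to one alkyne carbon. The product `C=CC[n:3]1[n:7][n:5][c:2](C(F)F)[c:9]1C` has a new five-membered ring of N3, N7, N5, C2 and C9, drawn without formal charges. In this ring, N3 bears the allyl group and is bonded to C9, which bears the methyl group, while C2 bears the difluoromethyl group and is bonded to N5.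

Geometries from B3LYP-D3(BJ)/def2-SVP; on them electronic energies in the gas phase, barriers from the complex of the two partners. The barrier of this step: 19.1 kcal/mol at B3LYP-D3(BJ)/def2-SVP; 22.2 kcal/mol at ωB97M-V/def2-TZVP; the move, +3.1 kcal/mol. The moves of 93 steps computed alike in its class have the median +3.9 kcal/mol; eight of ten of those steps lie between +3.0 kcal/mol and +5.0 kcal/mol: this step lies inside that span. The barrier at ωB97M-V/def2-TZVP of a next step computed alike is estimated by its barrier at B3LYP-D3(BJ)/def2-SVP with the class's median added, give or take 1.1 kcal/mol: in eight of ten cases or more a counted step stayed within the allowance. Left as they are, this step's two barriers are 3.1 kcal/mol apart; adding the median gives 23.0 kcal/mol and leaves 0.8 kcal/mol: within the allowance. This step is one of the 93 steps counted.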